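`CC(=O)N(C)[C:4]1=[CH:9][CH:2]=[CH:1][C:3](C)(C)[S:6]1`

S6-C3, S6-C4, C3-C1, C1-C2, C2-C9 and C9-C4 are the bonds for you to read in `CC(=O)N(C)[C:4]1=[CH:9][CH:2]=[CH:1][C:3](C)(C)[S:6]1>>CC(=O)N(C)[C:4](/[CH:9]=[CH:2]\[CH:1]=[C:3](C)C)=[S:6]`. Which of them has to be broken, and is any made? The step drawn here, read from left to right, is a six-electron ring opening of a 2H-thiopyran, in which the bond from sulfur to the saturated ring carbon breaks, to an open-chain thiocarbonyl compound with a cis middle double bond. What do you have on the left? You have a ring of six atoms, with sulfur S6 bonded to C3 and to C4. C3 is the saturated carbon, and it carries two methyl groups and C1. C4 carries a nitrogen that bears a methyl group and an acetyl group. C4 is drawn with a double bond to C9, another ring double bond joins C2 and C1, and C9, C2 and C1 each carry one hydrogen. What happens on the way to the right? No pair of atoms gets a new link. S6-C3 breaks, and the ring opens. S6-C4 rises to a double bond, and C9-C4 drops to a single bond. C2-C9 rises to a double bond, C1-C2 drops to a single bond, and C3-C1 rises to a double bond. S6 is now bonded to C4 alone, and C3, with its two methyl groups, ends the chain. Geometries from B3LYP-D3(BJ)/def2-SVP; on them electronic energies in the gas phase, barriers from the reactant at its lowest located minimum. +7.2 kcal/mol: by so much this step's barrier moves from B3LYP-D3(BJ)/def2-SVP, 26.3 kcal/mol, to ωB97M-V/def2-TZVP, 33.5 kcal/mol. Among the 290 steps of its class computed alike the median move is +8.0 kcal/mol; between +7.2 kcal/mol and +8.5 kcal/mol lie eight of ten: this step lies at the lower edge of that span. For a next step of this class computed alike: add the class's median to the barrier at B3LYP-D3(BJ)/def2-SVP and allow for 0.8 kcal/mol: in eight of ten or more of these steps the sum lay that near the barrier at ωB97M-V/def2-TZVP. This step's own barriers, 26.3 kcal/mol at B3LYP-D3(BJ)/def2-SVP and 33.5 kcal/mol at ωB97M-V/def2-TZVP, differ by 7.2 kcal/mol; adding the median gives 34.3 kcal/mol and leaves 0.8 kcal/mol: within the allowance. This step belongs to the 290 steps counted.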